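In `COc1cc([CH:7]=[O:6])ccc1OC(=O)COC(=O)c1ccc(O)cc1.CC1=C(C)N(C)[C:5]S1.CO>>COc1cc([C@@H:7]([O-:6])[c:5]2sc(C)c(C)[n+]2C)ccc1OC(=O)COC(=O)c1ccc(O)cc1.CO`, C7 of the substrate is an aldehyde carbon: it bears one hydrogen, is double-bonded to O6 and is joined to a benzene ring. That ring carries a methoxy group meta to this attachment and, para to it, the oxygen of a chain holding two ester groups and a hydroxyphenyl ring. In the trimethylthiazolylidene, C5 stands between the ring sulfur and a nitrogen bearing a methyl group, and it carries no further substituent. Methyl groups also sit on both carbons of the ring's carbon-carbon double bond. The methanol carries no labelled atom. The change drawn is an addition of an N-heterocyclic carbene to an aldehyde, with methanol beside the oxygen. Between the two drawn sides, C7-C5 forms and C7-O6 becomes single. In the product, O6 bears a negative formal charge, the ring nitrogen bears a positive one, and C7 holds its hydrogen, O6, the benzene ring and C5. How close do C7 and C5 stand at the saddle point, and how much double-bond character remains between C7 and O6 there? The Wiberg bond orders are those of GFN2-xTB. The calculation gives C7-C5 measuring 2.08 Å at the saddle and a bond order of 0.36 for C7-C5. The carbonyl bond shows a bond order of 1.58 for C7-O6. Next comes a C7-C5 distance of 1.54 Å at the end of the path. How high does the barrier lie, and where does the step come out in energy? Gas-phase electronic energy is meant, counted from the minimum at the start of the path; in that minimum the molecules form a single complex. Geometries and energies stem from OrbMol v2, a neural network potential. The potential imitates ωB97M-V with def2-TZVPD. A small network taught on like steps at the potential's target DFT level adjusted the electronic energies and left the geometries unchanged. The computed step has an activation barrier of 9.6 kcal/mol. It closes with a reaction energy that comes to -0.3 kcal/mol between the minima at either end, the products staying together as one complex. Only one starting arrangement and conformer of the partners was followed. A hydrogen bond that is not drawn joins a hydroxyl hydrogen of the methanol to O6 at all three points.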